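What happens to this boron adduct in the step `COC[C@H](C)[CH:8]=[O+:6][BH3-:9]>>COC[C@H](C)[CH2:8][O:6][BH2:9]`, and how high is its barrier?

Let's start with the drawing and see what sits around the reacting atoms. C8 carries one hydrogen and a double bond to O6, and its other neighbour is a carbon bearing a methyl group and a methoxymethyl group. O6 has a formal positive charge and is also bonded to B9. B9 has a formal negative charge and three hydrogens, and one of those three is H9.

Now compare the two sides. H9-C8 forms and B9-H9 breaks. C8-O6 drops to a single bond. On the product side C8 carries two hydrogens, and neither O6 nor B9 has a formal charge.

As drawn, from left to right, this step is a hydride shift from boron to carbon in the Lewis adduct of a borane and a carbonyl compound.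

One convention before we weigh anything: by bond order is meant the Wiberg bond order in the IAO basis, by charge the IAO charge, at B3LYP-D3(BJ)/def2-SVP.

Let me give you a forecaster's view of this drawing first. The forecaster reasoned that the bound oxygen left C8 electron poor. It also reasoned that the formal negative charge on boron made H9 more hydridic. The forecaster expected a charge-separated adduct to pass to a neutral product in a strongly downhill step. The groups on the neighbouring carbon were expected to raise the barrier slightly. At the transition state, B9-H9 should be stretched only modestly, and H9-C8 should still be long. The forecaster concluded that B9-H9 would be further along than H9-C8.

So let's go to the transition state itself. The optimised structure has lengths of 2.12 Å for H9-C8 and 1.24 Å for B9-H9 at the transition state. For comparison, the ends of the path have a B9-H9 distance of 1.22 Å at the reactant end of the path and an H9-C8 distance of 1.11 Å at the product end of the path.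

On the forming bond, the blind forecast of 1.50 Å for H9-C8 at the transition state came out 0.62 Å too short. The forecast of 1.33 Å for B9-H9 came out 0.09 Å too long, which counts as a hit.

How far has each bond come in terms of bond order? The calculation finds a bond order of 0.05 for H9-C8 and a bond order of 0.89 for B9-H9. H9-C8 has made 3% of its change in bond order, and B9-H9 has made 8% of its change in bond order. The two forming and breaking bonds have made 6% of their change in bond order on average, and the saddle point is early. The two bonds to O6 carry a bond order of 1.54 for C8-O6 at the transition state and a bond order of 0.53 for B9-O6.

As for the timing of the two main bonds, the structure has a synchronicity of 0.55 at the transition state. The blind forecast that B9-H9 would be further along than H9-C8 at the transition state does not hold: at the transition state, B9-H9 and H9-C8 are about equally far along. The path runs in one stage.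

That brings us to your second question, the height. For the energies, energies are given in free energy (low modes after Grimme, 1 atm) at ωB97M-V/def2-TZVP//B3LYP-D3(BJ)/def2-SVP in the gas phase, unless something else is named, and a barrier is counted from the reactant at its lowest located minimum. The calculation gives a barrier of 13.0 kcal/mol in free energy (low modes after Grimme, 1 atm) above the reactant at its lowest located minimum at ωB97M-V/def2-TZVP//B3LYP-D3(BJ)/def2-SVP in the gas phase.

The blind forecast of 9.0 kcal/mol for the barrier in free energy (low modes after Grimme, 1 atm) above the reactant at its lowest located minimum at ωB97M-V/def2-TZVP//B3LYP-D3(BJ)/def2-SVP in the gas phase came out 4.0 kcal/mol too low.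

Finally, the step ends with a -36.3 kcal/mol reaction energy in free energy (low modes after Grimme, 1 atm) between the separate, relaxed molecules of the two sides at ωB97M-V/def2-TZVP//B3LYP-D3(BJ)/def2-SVP in the gas phase.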